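In `CC(C)/[CH:5]=[S+:4]/[O-:9]` the carbon C5 bears an isopropyl group and one hydrogen and is doubly bonded to S4, and S4 in turn is bonded to O9; the drawing places a positive formal charge on S4 and a negative one on O9. The atoms C5, S4 and O9 thus form a chain of three atoms with a carbon at one end and an oxygen at the other. In `CCO[C:3](C)=[CH2:6]` the double bond joins C3 and C6: C3 carries an ethoxy group and a methyl group, and C6 is a methylene end with two hydrogens. The two ends of the chain can meet the two carbons of this double bond, and the product `CCO[C@@:3]1(C)[C@H:5](C(C)C)[S:4][O:9][CH2:6]1` shows which end meets which. C5 is bonded to C3 in the product, and O9 is bonded to C6. So the carbon with the isopropyl group stands next to the carbon with the ethoxy and methyl groups, and the oxygen sits on the former methylene end. Two bonds form, C5-C3 and O9-C6. The product as drawn is a ring of five atoms: C3, C5, S4, O9 and C6. C5-S4 drops to a single bond, and C3-C6 drops to a single bond. The formal charges are gone from the drawing, and S4 is a neutral sulfur bonded to C5 and O9. No hydrogen moves: C5 keeps its hydrogen and C6 keeps both of its hydrogens. Every atom of both partners stays in the product, and the isopropyl, ethoxy and methyl groups remain substituents outside the ring. C3 and C5 are stereocentres in the product as drawn. The saddle point of this step is endo, and there the reacting atoms form a ring of five atoms. Endo and exo go by the alkene's methyl group here, and not by its ether group. How high is the barrier to reach it?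

No structure was relaxed in a solvent: each number there rests on single points at the gas-phase geometries and is set against the gas phase; energies are electronic, at B3LYP-D3(BJ)/def2-SVP, the barrier counted from the complex of the two partners; 0.5 kcal/mol or less counts as about the same. For this step the calculation gives a barrier of 26.0 kcal/mol in the gas phase. Acetonitrile raises the barrier by 1.3 kcal/mol in the conductor-like model and raises it by 0.6 kcal/mol in SMD. Toluene raises the barrier by 0.7 kcal/mol in the conductor-like model and leaves it unchanged to the tenth of a kcal/mol in SMD: the second counts as about the same as in the gas phase. Of the two solvents in the conductor-like model, acetonitrile gives the higher barrier, by 0.6 kcal/mol. The charges are IAO charges. The labelled atoms are C3 and C6 of the former double bond and C5, S4 and O9 of the chain; at them C5-C3 and O9-C6 form, and C5-S4 and C3-C6 each drop to a single bond. The labelled atoms bear 0.76 e less charge, whatever its sign, at the transition state than at the reactant end of the path. Of every 100 steps computed alike whose labelled atoms bear over 0.10 e less charge, signs aside, at the transition state, acetonitrile in the conductor-like model lowers the barrier in 31, leaves it about the same in 35 and raises it in 34: this step is one of the 34 with the higher barrier; in SMD acetonitrile raises this step's barrier. A basis as small as def2-SVP describes oxidised sulfur poorly. B3LYP-D3(BJ)/def2-SVP puts this step's gas-phase barrier too low: on the same geometries ωB97M-V/def2-TZVP gives 34.8 kcal/mol.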